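I begin with the drawing: `[C@@H]12CCCC[C@@H]2[C@@H]([C@]([NH2+:7]CCC)([O-:9])OCC(F)(F)F)N(C([C@H](CS)C)=O)C1.[nH:10]1[c:1](=[O:2])cccc1>>O=C([C@@H](C)CS)N1C[C@@H]2[C@@H]([C@H]1[C@@]([NH:7]CCC)(OCC(F)(F)F)[OH:9])CCCC2.c1[n:10][c:1](ccc1)[OH:2]`. The forecaster thought of the pyridone as a bifunctional shuttle set across N7 and O9.

I read the drawing myself. N7 carries H7 and a formal plus charge. O9 carries a formal minus charge. Both sit on one carbon, which also bears the trifluoroethoxy group and a ring carbon. In the pyridone, N10 carries H10 and C1 carries O2. In the products, O9 carries the former H10 and O2 carries the former H7. Two bonds form, O9-H10 and H7-O2. Two bonds break, N7-H7 and N10-H10. The change drawn is a proton relay by way of 2-pyridone that turns a zwitterionic tetrahedral adduct into the neutral form.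

Now the forecaster's reasoning on the height of the step. The forecaster reasoned that charges separated across one carbon should be very costly. It expected that neutralising them should release enough energy to pay for the pyridone's lost lactam form. It concluded that the saddle point should come early. The forecaster judged that reorganising the ring and moving the protons should make up the cost.

Then the two protons. The forecaster reasoned that the alkoxide O9 should be the strongest base present. It expected H10 to move first, because a pyridone anion would be a poor thing to leave alone. It expected H10 to lie nearer O9 than N10 at the transition state. It reasoned that H7 should be leaving N7 for an increasingly basic O2. It expected N7-H7 to be clearly stretched, with H7 short of the midpoint.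

I turn to the calculation. Both energies and geometries stem from a neural network potential named OrbMol v2. I fix the terms for every energy here: barriers start from the path's first minimum, in gas-phase electronic energy; at the reactant end the molecules form a single complex.

Height first. The calculation returns a 4.7 kcal/mol barrier. The blind guess of 3.0 kcal/mol for the barrier lies 1.7 kcal/mol under the calculated value. The energy balance comes next: the step has a -0.2 kcal/mol reaction energy, between the minima at either end, the products lying together as one complex. The barrier starts from a single arrangement and conformer of the partners, and a lower one is not ruled out.

Geometry now. In the reactants I see N7-H7 measuring 1.04 Å at the start of the path and N10-H10 measuring 1.05 Å in the path's first minimum. I take H10 next. The saddle point has an N10-H10 distance of 1.36 Å at the transition state and O9-H10 measuring 1.14 Å in the transition structure. The forecast of 1.12 Å for O9-H10 is 0.02 Å shorter than the calculated value. On the product side I find O9-H10 of length 0.99 Å at the end of the path.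

I want a second view of the same picture. The Wiberg bond orders stem from GFN2-xTB. For H10 the saddle point shows O9-H10 with a bond order of 0.51 at the saddle and N10-H10 with a bond order of 0.36. At the pyridone's carbon I read O2-C1 with a bond order of 1.38. For H7 I read H7-O2 with a bond order of 0.18 and N7-H7 with a bond order of 0.71.

I go back to lengths for H7. The saddle point gives an H7-O2 separation of 1.51 Å in the transition structure. The product side has an H7-O2 distance of 1.00 Å in the path's last minimum. One length remains at the saddle point: N7-H7 measuring 1.09 Å in the transition state. The guess of 1.18 Å for N7-H7 is 0.09 Å longer than the calculated value. The potential approximates ωB97M-V with def2-TZVPD. The energy of the saddle point was lowered by three tenths of a kcal/mol, a correction fitted to DFT on steps of this kind. Zero-point energy is not part of the electronic energies, while a hydrogen moves in this step. Not drawn is a hydrogen bond at the start and at the transition state, from a hydrogen on nitrogen of the substrate to a carbonyl oxygen of the substrate.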